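`CC(=O)OC[C:4]1=[CH:1][C@H:6](C)[S:2](=O)(=O)[CH2:5]1>>CC(=O)OC[C:4](/[CH:1]=[CH:6]/C)=[CH2:5].O=[S:2]=O`

`C[C:4]1=[CH:1][C@@H:6](C)[S:2](=O)(=O)[CH2:5]1>>C[C:4](/[CH:1]=[CH:6]/C)=[CH2:5].O=[S:2]=O`

As drawn, from left to right, either reaction is a cheletropic loss of sulfur dioxide from a 3-sulfolene to a diene.

The single change between the two structures stands on C4: the acetoxymethyl member carries an acetoxymethyl group there, and the methyl member carries a methyl group. Each reactant is a five-membered cyclic sulfone with one carbon-carbon double bond in the ring. The ring runs from S2 through C5 to C4, across the double bond to C1, then through C6 and back to S2. S2 bears two oxygens, C5 is a methylene carbon, C1 bears one hydrogen, and C6 is a stereocentre with a methyl group of its own. In both reactions two bonds break, C6-S2 and C5-S2, and no atoms that stand apart in the reactant become bonded. C1-C4 drops to a single bond, and C4-C5 and C6-C1 each rise to a double bond. The varied group therefore sits on an atom that keeps all its neighbours, next to C5, which loses its bond to S2. The products are sulfur dioxide, which holds S2 and its two oxygens, and an open-chain diene with the varied group on C4, the methyl group on C6, and the C6-C1 double bond drawn trans.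

The geometries come from B3LYP-D3(BJ)/def2-SVP for both levels; every barrier below is an electronic energy in the gas phase; a barrier means, for both members, the height above the reactant at its lowest located minimum; gaps of 1.0 kcal/mol or less are left uncalled.

At B3LYP/def2-SVP, the acetoxymethyl member has a barrier of 17.3 kcal/mol and the methyl member one of 19.3 kcal/mol: the acetoxymethyl member has the lower one, by 2.0 kcal/mol.

At B3LYP-D3(BJ)/def2-SVP the barrier is 16.2 kcal/mol for the acetoxymethyl member and 19.8 kcal/mol for the methyl member; the acetoxymethyl member's is the lower by 3.6 kcal/mol.

With the change of level the acetoxymethyl member's barrier moves by -1.1 kcal/mol and the methyl member's by +0.5 kcal/mol; taken as the methyl member's barrier less the acetoxymethyl member's, the gap is +2.0 kcal/mol at B3LYP/def2-SVP and +3.6 kcal/mol at B3LYP-D3(BJ)/def2-SVP, a move of 1.6 kcal/mol.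

For the 397 pairs counted in this class, which 293 reactions make up, 0.7 kcal/mol is the median size of a barrier's move and 0.5 kcal/mol that of a gap's; eight of ten gaps move by 1.1 kcal/mol or less; the order that is called at B3LYP/def2-SVP, in 246 pairs, stands at B3LYP-D3(BJ)/def2-SVP in 192, is turned round in none and is too close to call in 54; this pair is one of those counted.

Where a further pair of the class comes in, the gap at B3LYP/def2-SVP carries over to B3LYP-D3(BJ)/def2-SVP as it is, within 1.1 kcal/mol in eight cases of ten; a single barrier moves further, though by less than twice as much: 0.7 kcal/mol in the median against 0.5 kcal/mol; these numbers are on the change of level alone, not on how true either level is.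

The gap of this pair moves by 1.6 kcal/mol, which lies beyond the 1.1 kcal/mol of eight in ten; the pair's order holds: the acetoxymethyl member has the lower barrier at B3LYP/def2-SVP and at B3LYP-D3(BJ)/def2-SVP.

How often such an estimate holds was counted on some computed cases of the class; for further cases it may hold less often.

Outside that comparison, on the same geometries, the more reliable ωB97M-V/def2-TZVP gives barriers of 30.7 kcal/mol for the acetoxymethyl member and 33.1 kcal/mol for the methyl member.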